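Start with what the drawing itself shows. In `[CH2:7]=[S+:1][O-:3]` three atoms stand in a row: C7, a methylene end, is double-bonded to S1, and S1 carries O3. S1 has the positive formal charge and O3 the negative one. In `COC(=O)[CH:8]=[CH2:6]` the double bond joins C6 and C8. C6 is a bare methylene end, while C8 carries one hydrogen and the methyl ester group. Those are the groups at the reacting atoms: the ester group on C8, hydrogens on C6 and C7, and O3 on S1.

Now the product, `COC(=O)[C@H:8]1[CH2:7][S:1][O:3][CH2:6]1`. Follow the ring round: C8 is joined to C7, C7 to S1, S1 to O3, O3 to C6, and C6 to C8. That makes a ring of five atoms, with the ester group on C8. Comparing the two sides of the arrow settles which bonds are at stake. C7-C8 and O3-C6 are new, and these two bonds form. C7-S1 drops to a single bond, and C8-C6 drops to a single bond. The transition state is exo, with the ester carbonyl group s-cis to the C8-C6 double bond, and its reacting atoms form a ring of five.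

What does all this leave open? The drawing names the bonds and stops there. Where along the path does the transition state lie? Do C7-C8 and O3-C6 change together or one after the other? How high is the barrier?

Each of those questions has to be put in defined terms. Unless something else is named, an energy here is an electronic energy at B3LYP-D3(BJ)/def2-SVP in the gas phase, and a barrier is counted from the complex of the two partners. Also, by bond order is meant the Wiberg bond order in the IAO basis, by charge the IAO charge.

A question about position needs a yardstick, so take the position along the path. The transition state comes at 47% of the stretch of the path in which the bonds change. What has to be inspected at that place is the pair of gaps between the atoms that are to be bonded, C7 with C8 and O3 with C6. 47% into the stretch of the path in which the bonds change, the electronic energy at B3LYP-D3(BJ)/def2-SVP in the gas phase stands at 16.8 kcal/mol above the complex of the two partners; C7-C8 is 2.32 Å long (bond order 0.33), O3-C6 is 2.02 Å long (0.40). How is that position to be judged? Judged by how far the bond changes have come, the transition state is early.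

The height of the saddle point needs stating as a barrier of its own. The calculation arrives at a 16.8 kcal/mol barrier in electronic energy above the complex of the two partners at B3LYP-D3(BJ)/def2-SVP in the gas phase. Right beside it stands a 23.9 kcal/mol barrier in electronic energy above the complex of the two partners at ωB97M-V/def2-TZVP//B3LYP-D3(BJ)/def2-SVP in the gas phase.

Next comes the matter of the new bonds, taken one at a time, and the overall shape of the change has to be known for that. Along the path the bonds change in one stage. Bond by bond, C7-C8 reaches half of its change at 58% of the stretch of the path in which the bonds change, and O3-C6 reaches half of its change at 54% of that stretch.

One check remains: the ring close to the product end of the stretch, with the same two bonds in view. 97% into the stretch of the path in which the bonds change, the electronic energy at B3LYP-D3(BJ)/def2-SVP in the gas phase stands at 23.2 kcal/mol below the complex of the two partners; C7-C8 is 1.72 Å long (bond order 0.91), O3-C6 is 1.50 Å long (0.92).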